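`[N-:3]=[N+:9]=[O:2].COC(=O)O[CH:7]=[CH2:5]`

We need two new bonds on the board: O2-C5 forms and N3-C7 forms, and the step as drawn is `[N-:3]=[N+:9]=[O:2].COC(=O)O[CH:7]=[CH2:5]>>COC(=O)O[C@H:7]1[N:3]=[N:9][O:2][CH2:5]1`. O2-N9 drops to a single bond, and C5-C7 drops to a single bond. The atoms O2, N9, N3, C7 and C5 are joined in a ring of five in the drawn product, and C7 carries the oxygen of the carbonate group. As drawn, from left to right, this step is a 1,3-dipolar cycloaddition of nitrous oxide to an alkene.

Now to what we want from this saddle point. How high does it stand? And when one of us says the barrier, which number is meant, given that the same saddle point can be quoted in several ways? How far apart do those ways lie?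

We need a reference before anything else. Unless something else is named, barriers are counted from the separated molecules and given in electronic energy, in the gas phase, at ωB97M-V/def2-TZVP//B3LYP-D3(BJ)/def2-SVP. On that basis the calculation arrives at a barrier of 33.2 kcal/mol in electronic energy above the separated molecules at ωB97M-V/def2-TZVP//B3LYP-D3(BJ)/def2-SVP in the gas phase.

Let us walk along the kinds of energy, starting from this bare electronic value. Zero-point energy comes in next, with a barrier of 34.3 kcal/mol in electronic energy with zero-point energy above the separated molecules at ωB97M-V/def2-TZVP//B3LYP-D3(BJ)/def2-SVP in the gas phase. Enthalpy is the next entry on the board, with a barrier of 33.4 kcal/mol in enthalpy above the separated molecules at ωB97M-V/def2-TZVP//B3LYP-D3(BJ)/def2-SVP in the gas phase. Then comes free energy, and the harmonic treatment brings us to a barrier of 45.5 kcal/mol in free energy (harmonic, 1 atm) above the separated molecules at ωB97M-V/def2-TZVP//B3LYP-D3(BJ)/def2-SVP in the gas phase. The treatment of low modes after Grimme places each vibration's entropy between that of a harmonic oscillator and that of a free rotor, the softer the vibration the closer to the rotor, and it leaves zero-point energy and enthalpy harmonic. Treated this way, the saddle point stands at a barrier of 45.8 kcal/mol in free energy (low modes after Grimme, 1 atm) above the separated molecules at ωB97M-V/def2-TZVP//B3LYP-D3(BJ)/def2-SVP in the gas phase. One switch remains on this line of the board, the standard state. With harmonic vibrations we reach a barrier of 43.6 kcal/mol in free energy (harmonic, 1 M) above the separated molecules at ωB97M-V/def2-TZVP//B3LYP-D3(BJ)/def2-SVP in the gas phase. With the low modes after Grimme we reach a barrier of 43.9 kcal/mol in free energy (low modes after Grimme, 1 M) above the separated molecules at ωB97M-V/def2-TZVP//B3LYP-D3(BJ)/def2-SVP in the gas phase.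

Now we hold the geometries still and change only the method for the energy. Side by side, on the geometries optimised at B3LYP-D3(BJ)/def2-SVP, the saddle point's and those of the minima on both sides, the barrier in electronic energy above the separated molecules in the gas phase comes to 28.1 kcal/mol at B3LYP-D3(BJ)/def2-SVP, 25.7 kcal/mol at B3LYP-D3(BJ)/6-31G(d), 32.7 kcal/mol at ωB97X-D/def2-SVP and 33.2 kcal/mol at ωB97M-V/def2-TZVP. Read as shifts, on one side, in electronic energy in the gas phase, the change from B3LYP-D3(BJ)/def2-SVP to B3LYP-D3(BJ)/6-31G(d)//B3LYP-D3(BJ)/def2-SVP lowers the barrier, counted from the separated molecules, by 2.4 kcal/mol. On the other, in electronic energy in the gas phase, the change from B3LYP-D3(BJ)/def2-SVP to ωB97X-D/def2-SVP//B3LYP-D3(BJ)/def2-SVP raises the barrier, counted from the separated molecules, by 4.6 kcal/mol.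

Last comes the medium, and here we go through four continuum treatments, one at a time. To begin, going from the gas phase to a conductor-like polarizable continuum model of toluene at B3LYP-D3(BJ)/def2-SVP, in electronic energy, moves the barrier, counted from the separated molecules, by 0.0 kcal/mol: the two values count as about the same. Next, going from the gas phase to the SMD (solvation model based on density) continuum model of toluene at B3LYP-D3(BJ)/def2-SVP, in electronic energy, lowers the barrier, counted from the separated molecules, by 1.5 kcal/mol. Turning to the other solvent, going from the gas phase to a conductor-like polarizable continuum model of acetonitrile at B3LYP-D3(BJ)/def2-SVP, in electronic energy, moves the barrier, counted from the separated molecules, by 0.1 kcal/mol: the two values count as about the same. And finally, going from the gas phase to the SMD (solvation model based on density) continuum model of acetonitrile at B3LYP-D3(BJ)/def2-SVP, in electronic energy, lowers the barrier, counted from the separated molecules, by 2.3 kcal/mol.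

Where does the step lead? The ring closure has a reaction energy that comes to -1.8 kcal/mol in electronic energy between the minima at the two ends of the path at B3LYP-D3(BJ)/def2-SVP in the gas phase. The step has a reaction energy that comes to -8.4 kcal/mol in electronic energy between the minima at the two ends of the path at ωB97M-V/def2-TZVP//B3LYP-D3(BJ)/def2-SVP in the gas phase.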